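Question: how high is the barrier when the formyl carbon-hydrogen bond of `NN(N)C=O` adds to the double bond of `C=CC`, and what does the transition state look like?

The forecaster could see the two drawn reactants, the drawn product `CCCC(=O)N(N)N` and the list of bonds that change. It could see no energy, no distance and no bond order. With labels the step reads `C[CH:3]=[CH2:2].NN(N)[CH:9]=O>>C[CH2:3][CH2:2][C:9](=O)N(N)N`. In the reactants H9 is bonded to C9, the carbonyl carbon that also bears the nitrogen with its two amino groups. C2 is the methylene end of the alkene, and C3 is its neighbour, which carries the methyl group. In the product C2-C9 is a new bond and C3-H9 is a new bond. C9-H9 is lost, and C2-C3 drops to a single bond. The four reacting atoms C9, H9, C3 and C2 make up a ring of four atoms at the transition state.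

From this ring the forecaster reasoned toward the barrier. It expected poor orbital overlap where a sigma bond adds to a pi bond through four centres, so it expected a very costly step. The forecaster thought that several features would bring the value down within the range it had in mind for such additions. It judged the formyl bond to hydrogen to be somewhat weaker than an alkyl one. It reasoned that the carbonyl pi system and the donating nitrogen would stabilise acyl character at C9. The forecaster argued that hydrogen delivered to the more substituted carbon should be mildly helpful.

For the geometry the forecaster pictured the hydrogen well displaced from C9 toward C3, and it expected the carbon-carbon distance to be well beyond that of a single bond. The forecaster therefore expected a substantially stretched C9-H9 and a partly made C2-C9. With these two features, and with the moderate release of energy it assumed, the forecaster judged that the transition state would be central.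

The saddle point and the energies are the RGD1 data set's: electronic energies at B3LYP-D3/TZVP in the gas phase, each side as the set optimised it, each molecule on its own. The set assigned the saddle point to this reaction with a trained classifier and reports no path followed from it at a DFT level. Bond orders (Wiberg, IAO basis) and IAO charges are ours, at B3LYP-D3(BJ)/def2-SVP on the set's geometries.

The geometry comes before the energies. For the new carbon-carbon bond the optimised saddle point has a C2-C9 distance of 1.69 Å at the transition state. On that distance, the forecast of 2.05 Å for C2-C9 is 0.36 Å longer than the calculated value. The bond from the carbonyl carbon to hydrogen appears there with a C9-H9 distance of 1.19 Å, and here the forecast of 1.50 Å for C9-H9 is 0.31 Å longer than the calculated value. The third side of the ring is a C3-H9 distance of 1.70 Å.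

The bond orders describe the same picture in another measure: the computed structure shows C2-C9 with a bond order of 0.69 and C9-H9 with a bond order of 0.66. The alkene bond appears as C2-C3 with a bond order of 1.17. As shares of each bond's change, C2-C9 stands at 71% of its change in bond order, and C9-H9 stands at 25% of its change in bond order. For the new bond to hydrogen, C3-H9 stands at 20% of its change in bond order. On average the three forming and breaking bonds stand at 39% of their change in bond order. The blind forecast that the transition state would be central does not hold: the transition state is early.

Now the energies. The two sides differ by a reaction energy of -30.1 kcal/mol. For the back reaction the calculation finds a reverse barrier of 90.3 kcal/mol above the product. In the forward direction the answer to the question is a 60.2 kcal/mol barrier above the separate reactants. The blind forecast of 78.0 kcal/mol for the barrier lies 17.8 kcal/mol over the calculated value.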